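`FC(F)(F)c1ccc([C:1]#[CH:9])cc1.Cl[B:6](Cl)[Cl:8]`

C1 of the alkyne carries a benzene ring, and that ring carries a trifluoromethyl group at the position para to C1. C9, the other alkyne carbon, is the terminal one and carries a single hydrogen. B6 carries three chlorine atoms: Cl8 and two others. Those are all the groups on the reacting atoms, and the trifluoromethyl group stands on none of them.

The reaction as drawn is `FC(F)(F)c1ccc([C:1]#[CH:9])cc1.Cl[B:6](Cl)[Cl:8]>>FC(F)(F)c1ccc(/[C:1](=[CH:9]/[Cl:8])[B:6](Cl)Cl)cc1`. The two partners are the aryl alkyne and boron trichloride, and they give one molecule, an alkene with boron on C1 and chlorine on C9.

As drawn, from left to right, this step is a haloboration of an alkyne, boron and the halogen adding to one side over four centres.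

Which bonds form? Two do. C1-B6 is a new bond between the ring-bearing alkyne carbon and boron. C9-Cl8 is a new bond between the terminal alkyne carbon and chlorine.

Which bond breaks? One does: B6-Cl8. Cl8 starts on boron and ends on C9, so the chlorine that reaches the carbon chain is one of the three that boron carried. The other two chlorine atoms stay on B6 in the drawing of both sides.

What happens to the bond between the two alkyne carbons? C1-C9 stays in place as a link but drops to a double bond. It is the one bond between the reacting atoms that changes without forming or breaking.

What does each reacting atom hold at the end? C1 holds the benzene ring, C9 and B6. C9 holds its hydrogen, C1 and Cl8. B6 holds C1 and two chlorine atoms, so boron has three neighbours on both sides of the arrow, with one chlorine traded for one carbon.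

What stays untouched? The benzene ring and the trifluoromethyl group keep all their bonds as drawn, and the hydrogen on C9 keeps its place. All the change lies in the four atoms C1, C9, B6 and Cl8.

Counted from the complex of the two partners, the energies are electronic, at B3LYP-D3(BJ)/def2-SVP in the gas phase; how far a bond has come is measured by the share made of its change in Wiberg bond order from end to end of the path. The barrier comes to 23.2 kcal/mol, the reaction energy to -11.4 kcal/mol. The saddle point has C1-B6 at 1.73 Å (bond order 0.62), C9-Cl8 at 2.44 Å (bond order 0.24) and B6-Cl8 at 1.92 Å (bond order 0.82).

The 35 steps of its class, computed alike, have a median of 41% for how far the three forming and breaking bonds have come at the saddle point, and eight of ten lie between 36% and 46%; here it is 40% on the mean: this step lies inside that span. Up to a reaction energy of -12.2 kcal/mol, their median, these steps make up the more downhill half, with saddle points at a median of 40%; the other half at 43%: in this class the bonds have come less far at the saddle points of the more downhill steps; this step is of the less downhill half. Beside two other classes computed alike, from the most downhill on, each with its median reaction energy and the median of how far the bonds have come at its saddle points: a [2+2] cycloaddition of a ketene with an alkyne to a cyclobutenone, 54 steps: -40.7 kcal/mol, 36%; this step's class, 35 steps: -12.2 kcal/mol, 41%; a retro-hetero-Diels-Alder loss of sulfur dioxide from a sultine to a diene, 276 steps: +7.3 kcal/mol, 55%. A next step of this step's class has 5 points to allow for around the class's median: eight of ten or more of its steps keep within that; less far the more downhill that next step is.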